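`CCC(=O)/[CH:1]=[CH:6]/[CH2:3][SiH:4](C)C>>CCC(=O)[C@@H:1]([CH:6]=[CH2:3])[SiH:4](C)C`

`CC(C)(C)/[CH:1]=[CH:6]/[CH2:3][SiH:4](C)C>>CC(C)(C)[C@H:1]([SiH:4](C)C)[CH:6]=[CH2:3]`

Read from left to right, both reactions drawn here are of one class: each is a 1,3-silyl shift of an allylsilane.

Both reactions share the three-carbon chain C1, C6, C3 and the silicon atom Si4, which carries one hydrogen and two methyl groups. Each starting molecule is an open-chain alkene: C1 and C6 are joined by a double bond, C3 is a methylene carbon bonded to C6, and Si4 stands on C3. In both reactions, Si4-C1 forms and Si4-C3 breaks; C3-C6 rises to a double bond, and C6-C1 drops to a single bond. The one group that is changed sits on C1, an atom that gains a bond to silicon. In the propanoyl member it is a propanoyl group, attached through its carbonyl carbon, which makes the reactant a ketone. In the tert-butyl member it is a tert-butyl group, attached through its quaternary carbon. Each product is an isomer of its reactant and ends in a vinyl group made up of C6 and C3. In each product C1 carries four different substituents: a hydrogen, the silyl group, the vinyl group and the changed group. It is a stereocentre.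

No lower barrier is named where the two lie within 1.0 kcal/mol; the geometries come from B3LYP-D3(BJ)/def2-SVP for both levels; the numbers compared are electronic energies in the gas phase; a barrier means, for both members, the height above the reactant at its lowest located minimum.

For the propanoyl member the barrier at M06-2X/def2-TZVP is 40.7 kcal/mol, for the tert-butyl member it is 49.0 kcal/mol, a gap of 8.3 kcal/mol with the propanoyl member as the lower.

At ωB97M-V/def2-TZVP the calculation gives 42.4 kcal/mol for the propanoyl member and 49.9 kcal/mol for the tert-butyl member: the propanoyl member has the lower barrier, by 7.5 kcal/mol.

The barriers move by +1.7 kcal/mol for the propanoyl member and by +0.9 kcal/mol for the tert-butyl member between M06-2X/def2-TZVP and ωB97M-V/def2-TZVP; with its sign, as the tert-butyl member's barrier less the propanoyl member's, the gap reads +8.3 kcal/mol and then +7.5 kcal/mol: a move of 0.8 kcal/mol.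

With 245 pairs of 186 reactions of this class counted, the median size of a barrier's move is 1.4 kcal/mol, that of a gap's move 0.2 kcal/mol; 0.6 kcal/mol or less is the move of eight gaps in ten; counted over the 153 pairs whose gap is called at M06-2X/def2-TZVP: the same order at ωB97M-V/def2-TZVP in 140, the other order in none, too close to call in 13; this pair is among those counted.

With a further pair of the class in view, the estimate of the gap at ωB97M-V/def2-TZVP is the gap at M06-2X/def2-TZVP, to within 0.6 kcal/mol in eight cases of ten; against a gap's 0.2 kcal/mol, a barrier's own median move is 1.4 kcal/mol: twice as much or more; these numbers are on the change of level alone, not on how true either level is.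

This pair's gap moves by 0.8 kcal/mol, beyond the allowance of 0.6 kcal/mol; the order of the two holds, with the propanoyl member the lower at M06-2X/def2-TZVP as at ωB97M-V/def2-TZVP.

How often such an estimate holds was counted on some computed cases of the class; for further cases it may hold less often.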